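What can I read off this reaction, `N#C[C:1]1=[CH:4]CC[CH:9]=[CH:6]1.C=C[CH:7]=[O:8]>>C=C[C@H:7]1[C@@H:9]2CC[C@@H:4]([C:1](C#N)=[CH:6]2)[O:8]1`, and how far does its barrier depend on the calculation behind it?

Start with what sits on the reacting atoms: a cyano group on C1 and a vinyl group on C7. The step drawn here, read from left to right, is a hetero-Diels-Alder reaction of a diene with a heterodienophile.

The diene is `N#C[C:1]1=[CH:4]CC[CH:9]=[CH:6]1`, a six-membered ring of carbon atoms. Its double bonds are C1-C4 and C9-C6, and the single bond C6-C1 links them, giving the chain C4, C1, C6, C9. The two ends of that chain are C4 and C9. Each end bears one hydrogen and is attached to a methylene group, and these two methylene groups complete the ring. The cyano group stands on the inner carbon C1, directly beside the end C4. The other inner carbon, C6, bears a hydrogen.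

The heterodienophile is `C=C[CH:7]=[O:8]`, an aldehyde whose reacting unit is the double bond C7-O8. C7 bears a hydrogen and the vinyl group, and the carbon-carbon double bond of that vinyl group is drawn unchanged on both sides of the reaction.

Two bonds form: C9-C7 forms between the diene end and the aldehyde carbon, and C4-O8 forms between the other diene end and the oxygen. C1-C4, C9-C6 and C7-O8 each drop to a single bond, and C6-C1 rises to a double bond.

The product is `C=C[C@@H:7]1[O:8][C@H:4]2CC[C@@H:9]1[CH:6]=[C:1]2C#N`. In it, C4 and C9 are bridgeheads joined by three bridges of two atoms each: the two methylene groups, the new double bond bearing the cyano group, and the pair O8 and C7, with the vinyl group on C7.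

Barriers from the separated molecules, in electronic energy, in the gas phase, on geometries optimised at B3LYP-D3(BJ)/def2-SVP. Between B3LYP-D3(BJ)/def2-SVP and B3LYP-D3(BJ)/def2-TZVP this step's barrier moves by +4.1 kcal/mol: from 18.5 kcal/mol to 22.6 kcal/mol. Eight of ten of the 638 steps of its class computed alike show a move between +3.0 kcal/mol and +4.9 kcal/mol, with a median of +3.9 kcal/mol: this step lies inside that span. The barrier at B3LYP-D3(BJ)/def2-SVP with the class's median added came within 1.0 kcal/mol of the barrier at B3LYP-D3(BJ)/def2-TZVP in eight of ten or more of these steps: allow for as much on a next step of the class. For this step too the sum came within the allowance: 22.4 kcal/mol, 0.2 kcal/mol from its barrier at B3LYP-D3(BJ)/def2-TZVP.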